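`C=[CH:5][CH2:2][C:7](=O)[NH2:1]`

Read the drawing from the methylene carbon C2: it is bonded to the amide carbon C7 and to the vinyl carbon C5, and C7 bears the amide nitrogen N1 and the carbonyl oxygen: `C=[CH:5][CH2:2][C:7](=O)[NH2:1]>>O=[C:7]=[CH2:2].C=[CH:5][NH2:1]`.

The steps classed with this one are steps that start from one molecule, taken from two public data sets and computed anew; they share one pattern of bonds with it: a carbon-nitrogen bond forms, a carbon-carbon bond breaks, a carbon-nitrogen bond breaks and a carbon-carbon single bond becomes a double bond. For the class it counts which bonds change and which of them share an atom, nothing else in the molecule; no member has more than 10 non-hydrogen atoms.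

The starting molecule is a primary amide of four carbons in an open chain, with a terminal alkene at the end away from the amide. N1 bears two hydrogens and C2 bears two hydrogens; C5 bears one hydrogen and the methylene end of the alkene. One molecule gives two in this step. C7-N1 breaks, which takes the nitrogen off the carbonyl carbon, and C2-C5 breaks, which parts the vinyl group from the methylene carbon. The N1-C5 bond forms and gives vinylamine, with the amino group on C5 in the place that C2 held. C2-C7 rises to a double bond and gives ketene, in which C7 bears C2 and the oxygen and nothing else, and C2 bears its two hydrogens. At the saddle point the reacting atoms N1, C7, C2 and C5 form a ring of four atoms.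

One level throughout, B3LYP-D3(BJ)/def2-SVP, gas phase, geometries and harmonic frequencies included; in this class one molecule passes through the saddle point; each barrier is taken from the minimum at the reactant end of the path. A barrier with zero-point energy is the electronic barrier plus the change in the energy that vibrations retain at absolute zero. With zero-point energy the barrier of this step reads 90.4 kcal/mol, in electronic energy 93.1 kcal/mol: they differ by the correction, -2.7 kcal/mol. 387 steps counted for the class: a median correction of -2.6 kcal/mol, four in five between -3.4 kcal/mol and -1.6 kcal/mol; this step's correction lies inside that range. For a further step of the class: its electronic barrier less 2.6 kcal/mol, margin 1.0 kcal/mol: enough in at least four of five counted steps. Tried on this step: 93.1 kcal/mol with 2.6 kcal/mol taken off comes to 90.5 kcal/mol; the calculation gives 90.4 kcal/mol: 0.1 kcal/mol off, inside the margin.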